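Picture yourself in the forecaster's seat. What could it see? The two drawn molecules, the list of bonds that change, and the question asked. What could it not see? Any number from the calculation. Here is the whole reaction with its labels: `CC(=O)[C:5]#[N+:8][O-:6].CO[C:7]#[CH:3]>>CO[c:7]1[o:6][n:8][c:5](C(C)=O)[cH:3]1`. To fix the names, partner A is `CC(=O)[C:5]#[N+:8][O-:6]`, which bears C5, O6 and N8, and partner B is `[CH:3]#[C:7]OC`, which bears C3 and C7. In the drawing C5 carries an acetyl group and a triple bond to N8, and N8 carries O6. C7 carries a methoxy group, and C3 is the end of the alkyne with one hydrogen. Two bonds form, C5-C3 and O6-C7, and the product is a ring of five atoms.

How did the forecaster get from these drawings to its guesses? The forecaster reasoned that the acetyl group would pull electron density away from C5 and make that carbon the electrophilic end. It reasoned that the methoxy group would push density through the triple bond onto C3. The carbon-carbon contact was expected to be the main interaction, so that the carbon-oxygen contact should still be the longer of the two at the saddle point. The forecaster judged the two partners to be strongly complementary, and it concluded that the climb from their complex should be an easy one for a cycloaddition. It thought that such a climb, paired with a strongly energy-releasing ring closure, should put the saddle point close to the starting materials, with both new bonds expected to be well short of their final lengths.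

Now to the calculation, and geometry comes before energy. How close have the two carbons come? The optimised saddle point has C5-C3 at 2.09 Å at the transition state, against C5-C3 at 1.42 Å at the product end of the path. The blind forecast of 2.15 Å for C5-C3 at the transition state was 0.06 Å too long, which counts as a hit. And the other contact? There you find O6-C7 at 3.33 Å, while the finished ring has O6-C7 at 1.35 Å at the product end of the path. On this second distance, the blind forecast of 2.52 Å for O6-C7 at the transition state was 0.81 Å too short. The motion across the top is a single imaginary frequency of 330i cm-1, and within that mode C5-C3 makes up 88% of the stretching of the two forming bonds in the imaginary mode.

Lengths are one way to look at a bond; how much bonding is there? A word on definitions: bond orders are Wiberg bond orders in the IAO basis and charges are IAO charges, at B3LYP-D3(BJ)/def2-SVP. In these terms, the bond order of C5-C3 at the transition state, 0.29, is larger than that of O6-C7, 0.08. Set against the product, C5-C3 has covered 23% of the way to its product bond order at the transition state, and O6-C7 has covered 7% of the way to its product bond order. For the pair, the two forming bonds have made 15% of their change in bond order on average. Where on the path does that put the saddle point? The blind forecast that the transition state would be early holds: this is an early transition state.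

Which way do the electrons go? Look at the frontier orbitals: the gap from the HOMO of partner B to the LUMO of partner A at B3LYP-D3(BJ)/def2-SVP, 4.3 eV, is smaller than the gap from the HOMO of partner A to the LUMO of partner B at B3LYP-D3(BJ)/def2-SVP, 9.0 eV. In the charges of the fragments, partner A has taken up 0.14 e of charge at the transition state.

Only now do you need energies, and a convention for them: what follows is electronic energy at ωB97M-V/def2-TZVP on geometries from B3LYP-D3(BJ)/def2-SVP in the gas phase wherever nothing else is named, with each barrier counted from the complex of the two partners. What does it cost to bend each molecule into its shape at the saddle point? You learn that the electronic distortion energy of partner A at B3LYP-D3(BJ)/def2-SVP in the gas phase, 11.3 kcal/mol, is larger than that of partner B, 3.1 kcal/mol. Against this stands an electronic interaction energy of -13.3 kcal/mol between the two distorted partners at the transition state at B3LYP-D3(BJ)/def2-SVP in the gas phase. How does a surrounding medium act on the climb? In the model, going from the gas phase to the SMD (solvation model based on density) continuum model of toluene at B3LYP-D3(BJ)/def2-SVP, in electronic energy, raises the barrier, counted from the separated molecules, by 2.1 kcal/mol. For the other medium, going from the gas phase to the SMD (solvation model based on density) continuum model of acetonitrile at B3LYP-D3(BJ)/def2-SVP, in electronic energy, raises the barrier, counted from the separated molecules, by 3.3 kcal/mol. At the far end of the path the ring closure comes with a -93.9 kcal/mol reaction energy in electronic energy between the minima at the two ends of the path at ωB97M-V/def2-TZVP//B3LYP-D3(BJ)/def2-SVP in the gas phase.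

How high, then, is the climb itself? One functional yields a 7.9 kcal/mol barrier in electronic energy above the complex of the two partners at B3LYP-D3(BJ)/def2-SVP in the gas phase. Another yields a 12.2 kcal/mol barrier in electronic energy above the complex of the two partners at ωB97X-D/6-311+G(d,p)//B3LYP-D3(BJ)/def2-SVP in the gas phase. The reference treatment of this text arrives at a 13.1 kcal/mol barrier in electronic energy above the complex of the two partners at ωB97M-V/def2-TZVP//B3LYP-D3(BJ)/def2-SVP in the gas phase. As to that height, the blind forecast of 9.0 kcal/mol for the barrier in electronic energy above the complex of the two partners at ωB97M-V/def2-TZVP//B3LYP-D3(BJ)/def2-SVP in the gas phase was 4.1 kcal/mol too low.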